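`N#C[N:9]([CH3:1])[CH2:6][O:4]N`

On the central nitrogen N9 of the reactant sit three groups: a cyano group, the methyl carbon C1 and the methylene carbon C6. C6 bears two hydrogen atoms and links N9 to the oxygen O4, and the other neighbour of O4 is an amino group. As drawn, the step is `N#C[N:9]([CH3:1])[CH2:6][O:4]N>>N[O:4][CH3:1].N#C[N:9]=[CH2:6]`. Steps of two public data sets, computed anew, with the same pattern of forming, breaking and order-changing bonds between the same elements make up its class. The reactant `[CH3:1][N:9](C#N)[CH2:6][O:4]N` is one open chain with a branch at N9, and it holds no ring. Four atoms take part, C1, N9, C6 and O4, and in the reactant they are joined in that sequence as a chain of three bonds. Two single bonds of this chain are lost: C1-N9 breaks and O4-C6 breaks. A new single bond joins the two ends of the chain: C1-O4 forms. The middle link, C6-N9, rises to a double bond. The methyl group passes from nitrogen to oxygen with its three hydrogen atoms in place, and the methylene group stays on N9 and parts from O4. The cyano and amino groups keep their bonds as drawn. At the saddle point the reacting atoms form a ring of four atoms. One molecule gives two: methoxyamine `[CH3:1][O:4]N`, new in its C1-O4 bond, and the imine `[CH2:6]=[N:9]C#N`, new in its C6-N9 double bond, with C6 as a terminal methylene carbon and the cyano group on N9. On geometries from B3LYP-D3(BJ)/def2-SVP throughout: electronic energies in the gas phase, with barriers from the minimum at the reactant end of the path. Between M06-2X/def2-TZVP and ωB97M-V/def2-TZVP this step's barrier moves by -2.7 kcal/mol: from 79.2 kcal/mol to 76.5 kcal/mol. Among the 143 steps of its class computed alike the median move is -3.2 kcal/mol; between -3.8 kcal/mol and -2.0 kcal/mol lie eight of ten: this step lies inside that span. A next step of this class computed alike: its barrier at M06-2X/def2-TZVP plus the class's median, give or take 1.2 kcal/mol, is what to expect at ωB97M-V/def2-TZVP: it held in eight of ten or more of these steps. For this step too the sum came within the allowance: 76.0 kcal/mol, 0.5 kcal/mol from its barrier at ωB97M-V/def2-TZVP; without the median added the miss is 2.7 kcal/mol; this step is itself among the 143 steps counted.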